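Follow the step `c1ccc([C:6]#[N+:4][S-:9])cc1.CO/[CH:8]=[CH:3]\C>>CO[C@H:8]1[S:9][N:4]=[C:6](c2ccccc2)[C@H:3]1C` along its path from the reactant end to the product end, and state its barrier and its reaction energy.

In `[S-:9][N+:4]#[C:6]c1ccccc1` a phenyl ring sits on C6, and C6 is joined to N4 by a triple bond. N4 carries a formal positive charge and is joined to S9, which carries the formal negative charge. In `C/[CH:3]=[CH:8]\OC` a methoxy group sits on C8 and a methyl group on C3, each of these two carbons bears one hydrogen, and a double bond joins them. The reacting atoms are C6 and S9 in the one partner, C3 and C8 in the other.

The step drawn here, read from left to right, is a 1,3-dipolar cycloaddition of a nitrile sulfide to an alkene.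

Two bonds form, C6-C3 and S9-C8. C6-N4 is drawn as a triple bond on the left and as a double bond on the right. C3-C8 is drawn as a double bond on the left and as a single bond on the right. The drawn product `CO[C@H:8]1[S:9][N:4]=[C:6](c2ccccc2)[C@H:3]1C` holds a five-membered ring of one sulfur, one nitrogen and three carbons. The phenyl ring stays on C6, the methyl group on C3 and the methoxy group on C8, and S9 now links C8 to N4.

Unless something else is named, an energy here is an electronic energy at B3LYP-D3(BJ)/def2-SVP in the gas phase and a barrier is counted from the complex of the two partners. Bond orders are Wiberg bond orders in the IAO basis and charges are IAO charges.

The atoms to watch on the climb are C6, C3, S9 and C8. What are the lengths and bond orders of C6-C3 and S9-C8 on the climb? 25% into the stretch of the path in which the bonds change, the electronic energy at B3LYP-D3(BJ)/def2-SVP in the gas phase stands at 14.3 kcal/mol above the complex of the two partners; C6-C3 is 2.25 Å long (bond order 0.27), S9-C8 is 2.98 Å long (0.17).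

Where does the transition state lie? The transition state comes at 28% of the stretch of the path in which the bonds change. How far have the forming bonds come there? At the transition state the two forming bonds stand, on average, at 26% of their change in bond order; under 40% counts as early and over 60% as late, so it is early; the per cent of the stretch measures something else, the place on the way. The path runs in one stage.

How high is the barrier? The climb comes out as a 14.4 kcal/mol barrier at B3LYP-D3(BJ)/def2-SVP in the gas phase, in electronic energy, above the complex of the two partners, set beside a 17.8 kcal/mol barrier at ωB97M-V/def2-TZVP//B3LYP-D3(BJ)/def2-SVP in the gas phase, in electronic energy, above the complex of the two partners.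

Beyond the transition state, what are the lengths and bond orders of C6-C3 and S9-C8? 76% into the stretch of the path in which the bonds change, the electronic energy at B3LYP-D3(BJ)/def2-SVP in the gas phase stands at 11.3 kcal/mol below the complex of the two partners; C6-C3 is 1.58 Å long (bond order 0.92), S9-C8 is 2.40 Å long (0.67). From the point at 76% of that stretch the energy has 18.7 kcal/mol yet to fall to the minimum at the product end of the path. The step as drawn has a -30.0 kcal/mol reaction energy at B3LYP-D3(BJ)/def2-SVP in the gas phase, in electronic energy, between the minima at the two ends of the path. This step's reaction energy is better taken from ωB97M-V/def2-TZVP, which on the same geometries gives -41.0 kcal/mol.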